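Notes on this one, reading the drawing first: `O=[C:1]1[C@H:8]2[C@@H](Oc3ccccc3)C[C@H:2]([CH:7]=[CH:4]2)[O:3]1>>O=[C:1]=[O:3].c1ccc(O[C@H]2C[CH:2]=[CH:7][CH:4]=[CH:8]2)cc1`. The phenoxy group sits, through its oxygen, on the ring carbon right next to C8, and that carbon carries one hydrogen. Its other neighbour is an unlabelled methylene, which runs on to C2. C8 and C2 each carry one hydrogen, and they're joined in three ways. One link is those two unlabelled carbons. Another runs through C4 and C7, the carbon-carbon double bond with one hydrogen on each end: C8 goes to C4, C4 to C7, C7 to C2. The third is the ester link: C8 holds the carbonyl carbon C1, C1 holds the ring oxygen O3 as well as its own carbonyl oxygen, and O3 goes to C2.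

Now the change. C8-C1 breaks and C2-O3 breaks, which cuts out the C1 unit with both its oxygens. O3-C1 rises to a double bond, and that unit leaves as carbon dioxide. In the carbon ring, C8-C4 rises to a double bond, C7-C2 rises to a double bond, and C4-C7 drops to a single bond. The ether left behind has a six-membered carbon ring with two double bonds next to each other. C8 and C2 each now bear one hydrogen and two ring carbons.

This reaction's class has a card (a summary in numbers, counted over reactions of one class), which rests on 57 reactions of our own computing; each is, as drawn, a retro-Diels-Alder loss of carbon dioxide from the bicyclic adduct of a 2-pyrone and an alkene; they all start from the adduct of 2-pyrone, methyl 2-pyrone-3-carboxylate or methyl 2-pyrone-5-carboxylate, and a monosubstituted alkene. The setting: electronic energy, ωB97M-V/def2-TZVP//B3LYP-D3(BJ)/def2-SVP, the gas phase; a barrier is measured from the minimum at the reactant end of the path. Half of the card's barriers lie under 38.5 kcal/mol, half over it; the middle eight tenths reach from 35.9 kcal/mol to 39.8 kcal/mol. The card checks itself: one member is left out and estimated by the median of the rest, and so each in turn; the mean miss is 1.1 kcal/mol, and 81% of the members are met within two kcal/mol. The other members' median gives this reaction 38.4 kcal/mol. Calculated, this reaction's barrier is 38.8 kcal/mol. The range of eight in ten of the card's barriers has this one inside it. The estimate is 0.4 kcal/mol too low; this miss is smaller than the card's mean error, 1.1 kcal/mol. At the saddle point, the card has C8-C1 between 1.79 Å and 1.84 Å in eight of ten reactions and estimates 1.83 Å; calculated: 1.80 Å; the card has C2-O3 between 2.12 Å and 2.19 Å in eight of ten reactions and estimates 2.14 Å; calculated: 2.17 Å.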